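The bonds that have to be made and broken carry their atom labels in `COC(=O)[c:2]1nc[cH:7][n:1][n:3]1.c1ccc([C:4]#[CH:9])nc1>>COC(=O)[c:2]1nc[cH:7][c:4](-c2ccccn2)[cH:9]1.[N:1]#[N:3]`. As drawn, from left to right, this step is a Diels-Alder reaction of a triazine or pyridazine with an alkyne in which dinitrogen leaves in the same kinetic step. From the saddle point the path followed at this level leads down to the aromatic ring and dinitrogen and passes the bicyclic adduct's geometry without stopping at a minimum. On the reactant side stands `COC(=O)[c:2]1nc[cH:7][n:1][n:3]1`, the methyl ester of a triazine: a six-membered ring of three nitrogen and three carbon atoms. Its partner `[CH:9]#[C:4]c1ccccn1` is a terminal alkyne attached to a pyridine ring through the ring carbon next to the pyridine nitrogen. The product side holds `COC(=O)[c:2]1[cH:9][c:4](-c2ccccn2)[cH:7]cn1`, a pyridine ring that bears a methyl ester group and a second pyridine ring, and `[N:1]#[N:3]`, dinitrogen. Two carbon-carbon bonds are new, C2-C9 and C7-C4, and each joins a carbon of the triazine to a carbon of the alkyne. Two carbon-nitrogen bonds are gone, C2-N3 and N1-C7. The methyl ester group sits on C2, and a hydrogen atom sits on C7. At the alkyne, C9 is the end that carries hydrogen, and C4 is the end that carries the pyridine ring. C2-C9 therefore links the ester-bearing carbon to the hydrogen-bearing alkyne end, and C7-C4 links the hydrogen-bearing ring carbon to the pyridine-bearing alkyne end. N1 and N3, neighbours in the triazine, make up the dinitrogen molecule, in which N3-N1 is a triple bond. C9-C4, the triple bond of the alkyne, is a ring bond of the new pyridine. The third nitrogen of the triazine is the ring nitrogen of that pyridine. The two reaction energies told here are taken between the separate, relaxed molecules of the two sides, as the product side's energy less the reactant side's; throughout this class two molecules become two others; geometries, harmonic frequencies and energies are all computed at B3LYP-D3(BJ)/def2-SVP in the gas phase; each species counts as an ideal gas at 1 atm, 298.15 K. This step's reaction energy: -108.2 kcal/mol in electronic energy, -103.6 kcal/mol in free energy; the correction is +4.6 kcal/mol. Of this correction +1.6 kcal/mol is zero-point energy and thermal enthalpy and +3.0 kcal/mol the entropy term. Class aside, over 2,071 computed steps in which two molecules become two others, none larger than 23 non-hydrogen atoms, around a median of +1.9 kcal/mol, four in five of the corrections lie from +0.1 kcal/mol to +3.7 kcal/mol; for a step whose class is not counted, that gives: electronic reaction energy plus 1.9 kcal/mol, margin 1.8 kcal/mol. A step run backwards has the opposite correction, though, so that estimate holds only for steps like those counted. In this one class 156 steps are counted: median correction +3.9 kcal/mol, four fifths of them between +2.1 kcal/mol and +4.9 kcal/mol; this step's own correction lies inside that range. For a further step of the class: add 3.9 kcal/mol to its electronic reaction energy to obtain the one in free energy; margin 1.8 kcal/mol, that range's farthest reach from its median; a margin here is on the correction alone, not on the reaction energy's own accuracy. For this step the count of molecules alone leads to -106.3 kcal/mol, the calculation to -103.6 kcal/mol: a gap of 2.7 kcal/mol, outside the count's margin of 1.8 kcal/mol. By the class's rule the estimate is -108.2 kcal/mol plus 3.9 kcal/mol, or -104.3 kcal/mol: a gap of 0.7 kcal/mol to the computed -103.6 kcal/mol, inside that rule's margin of 1.8 kcal/mol; on this step the class's rule is the closer of the two.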